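`Br[c:7]1[cH:4][cH:1]o[cH:8]1.N#C/[CH:6]=[CH:9]/C(F)(F)F`

How high is the barrier of this step at each of four levels of theory, all resting on the same optimised structures?

The bonds change in a ring of six atoms at the saddle point, C1, C4, C7, C8, C6 and C9, and the reaction as drawn shows where these atoms come from: `Br[c:7]1[cH:4][cH:1]o[cH:8]1.N#C/[CH:6]=[CH:9]/C(F)(F)F>>N#C[C@H:6]1[C@@H:8]2O[C@@H:1]([CH:4]=[C:7]2Br)[C@@H:9]1C(F)(F)F`. In `Br[c:7]1[cH:4][cH:1]o[cH:8]1` the five-membered ring holds the oxygen between C1 and C8, and C7 carries the bromine. In `N#C/[CH:6]=[CH:9]/C(F)(F)F` C6 carries the cyano group and C9 carries the trifluoromethyl group. C1-C9 forms, and C8-C6 forms. C9-C6 drops to a single bond. C1-C4 drops to a single bond. C7-C8 drops to a single bond. C4-C7 rises to a double bond. In the product `N#C[C@@H:6]1[C@@H:9](C(F)(F)F)[C@@H:1]2[CH:4]=[C:7](Br)[C@H:8]1O2` the oxygen still links C1 and C8, and the bromine stands on C7. As drawn, from left to right, this step is a Diels-Alder reaction. The saddle point here is endo.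

The saddle point and the minima on both sides were optimised at B3LYP-D3(BJ)/def2-SVP in the gas phase, and each other level is a single-point calculation on those structures. Three questions are open. How high is the barrier at each level? What reaction energy does each level give? How far does each barrier lie from that of the optimisation level?

What follows is electronic energy at B3LYP-D3(BJ)/def2-SVP in the gas phase wherever nothing else is named, with each barrier counted from the separated molecules. The optimisation level itself gives a barrier in electronic energy above the separated molecules at B3LYP-D3(BJ)/def2-SVP in the gas phase that comes to 12.2 kcal/mol. The first of the single-point levels yields a barrier in electronic energy above the separated molecules at B3LYP/6-31G(d)//B3LYP-D3(BJ)/def2-SVP in the gas phase that comes to 21.5 kcal/mol. Next in line comes a barrier in electronic energy above the separated molecules at M06-2X/6-31G(d)//B3LYP-D3(BJ)/def2-SVP in the gas phase that comes to 12.3 kcal/mol. The remaining level supplies a barrier in electronic energy above the separated molecules at ωB97M-V/def2-TZVP//B3LYP-D3(BJ)/def2-SVP in the gas phase that comes to 16.1 kcal/mol.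

Now the reaction energies, taken in the same order. The optimisation level gives a reaction energy in electronic energy between the separate, relaxed molecules of the two sides at B3LYP-D3(BJ)/def2-SVP in the gas phase that comes to -14.7 kcal/mol. The first single-point level yields a reaction energy in electronic energy between the separate, relaxed molecules of the two sides at B3LYP/6-31G(d)//B3LYP-D3(BJ)/def2-SVP in the gas phase that comes to -6.9 kcal/mol. Then comes a reaction energy in electronic energy between the separate, relaxed molecules of the two sides at M06-2X/6-31G(d)//B3LYP-D3(BJ)/def2-SVP in the gas phase that comes to -20.8 kcal/mol. The set closes with a reaction energy in electronic energy between the separate, relaxed molecules of the two sides at ωB97M-V/def2-TZVP//B3LYP-D3(BJ)/def2-SVP in the gas phase that comes to -19.0 kcal/mol.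

That leaves the third question, level by level. In electronic energy in the gas phase, the change from B3LYP-D3(BJ)/def2-SVP to B3LYP/6-31G(d)//B3LYP-D3(BJ)/def2-SVP raises the barrier, counted from the separated molecules, by 9.3 kcal/mol. For the next level, in electronic energy in the gas phase, the change from B3LYP-D3(BJ)/def2-SVP to M06-2X/6-31G(d)//B3LYP-D3(BJ)/def2-SVP moves the barrier, counted from the separated molecules, by 0.0 kcal/mol, which counts as about the same. For the remaining level, in electronic energy in the gas phase, the change from B3LYP-D3(BJ)/def2-SVP to ωB97M-V/def2-TZVP//B3LYP-D3(BJ)/def2-SVP raises the barrier, counted from the separated molecules, by 3.9 kcal/mol.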